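Read from the drawing, `O/[CH:6]=[CH:2]/O.N[CH:7]=[O:1]>>N[C@@H:7]1[O:1][C@@H:2](O)[C@@H:6]1O` places one hydroxyl group and one hydrogen on each reacting carbon of the alkene, and one amino group and one hydrogen on the reacting carbon of the carbonyl compound. A carbon-carbon bond forms, a carbon-oxygen bond forms, a carbon-carbon double bond becomes a single bond and a carbon-oxygen double bond becomes a single bond: this step and the other members of its class, steps that start from two molecules, taken from a public data set and computed anew, share this pattern of bonds. The class takes in which changing bonds share an atom and leaves out all else in a structure; in size the members go up to 10 non-hydrogen atoms. The alkene `O/[CH:6]=[CH:2]/O` is an enediol whose two hydroxyl groups are drawn trans across the double bond between C2 and C6. The carbonyl compound `N[CH:7]=[O:1]` is formamide, with O1 as its carbonyl oxygen and C7 as its carbonyl carbon. In the step, C7-C6 forms between the carbonyl carbon and one alkene carbon, and O1-C2 forms between the carbonyl oxygen and the other alkene carbon. C2-C6 drops to a single bond, and C7-O1 drops to a single bond. At the saddle point C7, O1, C2 and C6 form a ring of four atoms. The product `N[C@@H:7]1[O:1][C@@H:2](O)[C@@H:6]1O` holds a new four-membered ring, an oxetane, built from three carbons and one oxygen. In that ring, C7 bears the amino group and one hydrogen, C2 and C6 each bear a hydroxyl group and one hydrogen, and O1 links C7 to C2. The drawing fixes the configuration at all three ring carbons. Barriers from the separated molecules, in electronic energy, in the gas phase, on geometries optimised at B3LYP-D3(BJ)/def2-SVP. This step's barrier reads 51.2 kcal/mol at B3LYP-D3(BJ)/def2-SVP and 52.6 kcal/mol at ωB97M-V/def2-TZVP, a move by +1.4 kcal/mol. The 193 steps of its class computed alike show +1.0 kcal/mol in the median for that change, eight of ten between -0.5 kcal/mol and +3.1 kcal/mol: this step lies inside that span. A median move of +1.0 kcal/mol is less than the scatter around it: the allowance counts for more than the median; for a next step of this class computed alike, add the class's median to its barrier at B3LYP-D3(BJ)/def2-SVP and allow 2.1 kcal/mol either way for the barrier at ωB97M-V/def2-TZVP: of the steps counted, eight of ten or more bear that out. Taken as it is, this step's barrier at B3LYP-D3(BJ)/def2-SVP misses the one at ωB97M-V/def2-TZVP by 1.4 kcal/mol; with the median added it reads 52.2 kcal/mol and misses by 0.4 kcal/mol: within the allowance. The 193 steps counted include this step.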